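How high is the barrier for this step? Before you answer, turn to the drawing.

`[Rh+2:4]<-1<-2<-3<-4(<-[c]5([c]1(C)[c]4([c]3(C)[c-]25C)C)C)(<-[n:3]1c2cc([N+]([O-])=O)ccc2nc(c1-c1[cH:5]cccn1)-c1ncccc1)[O:1]C(C(C)(C)C)=[O:6]>>[Rh+2:4]<-1<-2<-3<-4<-5([c:5]6c(nccc6)-c6[n:3]5c5c(ccc(c5)[N+]([O-])=O)nc6-c5ccccn5)(<-[O:1]=C([OH:6])C(C)(C)C)<-[c]5([c]1(C)[c]4(C)[c-]2([c]35C)C)C`

The origin of both geometries and energies is a neural network potential named OrbMol v2. Here is how you read the picture: an arrow in the drawing shows a ligand atom that lends electrons to the metal, and arrows from neighbouring carbons stand for one side-on hold.

What sits on the metal? The ligands of Rh4 at the start include pentamethylcyclopentadienyl and pivalate. You also find N3 on Rh4, a ring nitrogen of a quinoxaline that carries a nitro group on its benzene ring and pyridine rings on its neighbouring carbons. Look at the pyridine ring attached beside N3: it holds C5, and C5 carries H5. O1 is the pivalate oxygen on the metal, and O6 is its partner on the same carbon.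

Which atoms move? As drawn, Rh4-C5 and H5-O6 form, and C5-H5 breaks. What kind of step is that? What happens here is a metalation of an aromatic carbon by rhodium, with the proton passed to a bound carboxylate.

Now, what does the drawing leave open? Does anything balance the charge? The system is a singly charged cation, treated without a counterion. Where does the chelate stand? Opening the carboxylate chelate comes before this step and is not in the barrier. How much of the cycle do you get here? Just this one step of the cycle was calculated.

Let us follow the hydrogen first. At the outset C5-H5 is 1.09 Å, at the top 1.35 Å, and H5-O6 is 1.30 Å at the top and 0.98 Å at the finish. What about the metal? Rh4-C5 goes from 2.66 Å through 2.24 Å at the top to 2.04 Å. Does O1 stay on Rh4? At the outset Rh4-O1 is 2.04 Å, at the top 2.09 Å, at the finish 2.16 Å. And the angles? The angle C5-H5-O6 is 167° at the top, and the angle O1-Rh4-C5 is 101° at the top. At the top the angle N3-Rh4-C5 is 76°, at the finish 78°.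

Now for the energies. OrbMol v2 imitates ωB97M-V/def2-TZVPD; a small network taught at this level on similar steps corrected the electronic energies. Keep one caveat in mind: zero-point energy is missing from the electronic energies, while a hydrogen moves in this step. The scale is gas-phase electronic energy, from the starting form. Here is the answer to your opening question: the path crosses a saddle point 8.8 kcal/mol above the start. The barrier rests on a single starting conformer. The step ends 5.2 kcal/mol below its start, and that leaves 14.0 kcal/mol for the reverse step.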